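I start with what is drawn. The reactant is a pyridine ring with two neighbouring groups, `C[Si](C)(C)Oc1ccc[n:1][c:4]1[N:5]=[N+:9]=[N-:2]`. I name its atoms. N1 is the ring nitrogen. C4 is the ring carbon right next to N1, and C4 carries the azide chain through N5. The chain runs N5, N9, N2, with N9 in the middle and N2 at the free end. N9 bears a formal plus charge and N2 a formal minus charge. On the other side of C4, the next ring carbon carries an oxygen, and that oxygen carries a trimethylsilyl group. The remaining three ring carbons carry hydrogens.

Now the whole change, with labels: `C[Si](C)(C)Oc1ccc[n:1][c:4]1[N:5]=[N+:9]=[N-:2]>>C[Si](C)(C)Oc1ccc[n:1]2[c:4]1[n:5][n:9][n:2]2`.

I read it bond by bond. N1 and N2 are joined on the right and apart on the left, so N1-N2 forms. That is the one new bond in the drawing, and no bond breaks in it. The two other bonds I keep in mind are C4-N5 and N9-N2, and both belong to the new ring. The product as drawn has a five-membered ring of four nitrogens and one carbon, fused to the six-membered ring. The formal charges of the chain are gone from the drawing. The trimethylsilyl group and its oxygen stand unchanged on both sides.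

The step drawn here, read from left to right, is an azide-tetrazole ring closure.

That leaves me with things to settle. How high is the barrier? Where along the stretch of bond change does the transition state lie? Does the path run in one stage or in several? I fix the terms now. Barriers are counted from the minimum at the reactant end of the path; unless something else is named they are given in electronic energy, in the gas phase, at B3LYP-D3(BJ)/def2-SVP. For the bonds, the bond orders are of Wiberg's kind, in the IAO basis and the charges are IAO charges.

The atoms to watch are N1 and N2. I take a point on the climb and look at where they stand. 24% into the stretch of the path in which the bonds change, the electronic energy at B3LYP-D3(BJ)/def2-SVP in the gas phase stands at 16.6 kcal/mol above the minimum at the reactant end of the path; N1-N2 is 2.24 Å long (bond order 0.22).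

Next I go to the top of the climb. Where does it sit? The transition state comes at 45% of the stretch of the path in which the bonds change. How high is it? The calculation finds a barrier of 18.0 kcal/mol in electronic energy above the minimum at the reactant end of the path at B3LYP-D3(BJ)/def2-SVP in the gas phase. Right beside it stands a barrier of 19.0 kcal/mol in electronic energy above the minimum at the reactant end of the path at ωB97M-V/def2-TZVP//B3LYP-D3(BJ)/def2-SVP in the gas phase. How far have the bonds come there? Judged by how far the bond changes have come, the transition state is early. How many stages are there? The path runs in one stage.

Now the new bond on the far side of the top. At what point is it midway through its change? N1-N2 reaches half of its change at 60% of the stretch of the path in which the bonds change.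

I turn to the closing part of the stretch. N1 and N2 are what I look at again. 99% into the stretch of the path in which the bonds change, the electronic energy at B3LYP-D3(BJ)/def2-SVP in the gas phase stands at 0.8 kcal/mol above the minimum at the reactant end of the path; N1-N2 is 1.42 Å long (bond order 1.11). At 99% of that stretch the path is not yet at its end: the energy there lies 3.4 kcal/mol above the minimum at the product end of the path. The calculation gives a -2.6 kcal/mol reaction energy in electronic energy between the minima at the two ends of the path at B3LYP-D3(BJ)/def2-SVP in the gas phase.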